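What can be read off the drawings before any number is asked for? One partner, `C1CC1[C:2]([CH:1]=[CH2:7])=[O:9]`, is a ketone. Its carbonyl carbon C2 bears a cyclopropyl ring on one side and a vinyl group, C1 and C7, on the other, and O9 is the carbonyl oxygen. The other partner, `C1C[CH:8]=[CH:3]1`, is a four-membered carbocycle whose only double bond joins C3 and C8. The product `C1CC1[C:2]1=[CH:1][CH2:7][C@H:3]2CC[C@H:8]2[O:9]1` holds a new six-membered ring with one oxygen in it, sharing the edge C3-C8 with the four-membered ring.

Which bonds must change to get there? C7-C3 forms and O9-C8 forms. C1-C2 rises to a double bond. C7-C1 drops to a single bond, C2-O9 drops to a single bond, and C3-C8 drops to a single bond. At the transition state the reacting atoms form a ring of six, in the exo arrangement.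

What would one guess from that alone? The forecaster reasoned that the carbonyl oxygen would be a poor bond-former, so that its bond to the ring carbon would close over a long distance. It therefore expected C7-C3 to change before O9-C8. The forecaster pictured a single transition state with no intermediate, so the path should run in one stage. The forecaster thought that the cyclopropyl group would push the barrier up somewhat, while it expected the reactive four-membered alkene to keep it moderate. With one new bond well progressed and the other still long, the forecaster judged that the transition state would be central.

Two conventions have to be known before the path can be followed: bond orders are Wiberg bond orders in the IAO basis, and barriers are counted from the complex of the two partners; unless something else is named they are given in electronic energy, in the gas phase, at B3LYP-D3(BJ)/def2-SVP.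

Where do the two pairs of atoms stand on the way up? In the calculation, 24% into the stretch of the path in which the bonds change, the electronic energy at B3LYP-D3(BJ)/def2-SVP in the gas phase stands at 16.0 kcal/mol above the complex of the two partners; C7-C3 is 2.31 Å long (bond order 0.18), O9-C8 is 2.35 Å long (0.11).

How high is the top? The computed path passes over a 20.6 kcal/mol barrier in electronic energy above the complex of the two partners at B3LYP-D3(BJ)/def2-SVP in the gas phase. A second level on the same geometry gives a 25.9 kcal/mol barrier in electronic energy above the complex of the two partners at ωB97M-V/def2-TZVP//B3LYP-D3(BJ)/def2-SVP in the gas phase. On the height, the blind forecast of 21.0 kcal/mol for the barrier in electronic energy above the complex of the two partners at B3LYP-D3(BJ)/def2-SVP in the gas phase lies 0.4 kcal/mol over the calculated value and counts as a hit.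

Where on the path does that top lie? According to the calculation, the transition state comes at 44% of the stretch of the path in which the bonds change. As to its position, the blind forecast that the transition state would be central does not hold: judged by how far the bond changes have come, the transition state is early.

What is there to look at beyond the top? The same two contacts again, and the energy with them: 75% into the stretch of the path in which the bonds change, the electronic energy at B3LYP-D3(BJ)/def2-SVP in the gas phase stands at 2.6 kcal/mol above the complex of the two partners; C7-C3 is 1.64 Å long (bond order 0.91), O9-C8 is 1.91 Å long (0.66).

Do the two new bonds keep pace? The sceptic needs a mark for each bond: C7-C3 is half changed at 46% of the stretch of the path in which the bonds change, and O9-C8 is half changed at 60% of that stretch. Regarding the sequence: the blind forecast that C7-C3 would change before O9-C8 along the path has the numbers leaning in its favour: they put C7-C3 ahead, though not by enough on every measure for a firm call.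

One question is left, the number of stages. The forecast that the path would run in one stage holds: the path has a single stage.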